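Groups on the reacting atoms, read off `C[Si](C)(C)C[C:2]#[N+:1][CH-:8][C:5](C)=[O:7]>>C[Si](C)(C)C[c:2]1[o:7][c:5](C)[cH:8][n:1]1`: C2 carries a trimethylsilylmethyl group, with the silicon one carbon away from C2, and N1 has just two neighbours, C2 and C8. C8 carries one hydrogen and the acetyl group, whose carbon is C5 and whose oxygen is O7; C5 also bears a methyl group. Formal charges as drawn: plus on N1, minus on C8, and the molecule is neutral overall.

Now walk along the chain: C2, N1, C8, C5, O7. That is five atoms in a row, with C2 and O7 at the ends. Join the ends and a ring closes. C2-O7 forms, the one new bond of the step. No bond breaks: N1 stays joined to C8, and C8 stays joined to C5. No atom leaves, and C8 keeps its hydrogen. The trimethylsilylmethyl group on C2 and the methyl group on C5 come along as they are, their own bonds untouched.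

The rest is a reshuffle of bond orders. C2-N1 drops from the triple bond of the reactant to a ring bond of the product. C5-O7 drops from the carbonyl double bond to a ring bond. C8-C5 gains double-bond character.

The product `Cc1cnc(C[Si](C)(C)C)o1` is an oxazole, a five-membered ring with one oxygen and one nitrogen. The two carbons bonded to the ring oxygen bear the methyl group and the trimethylsilylmethyl group, and the third ring carbon keeps its hydrogen.

How high is the barrier for this ring closure?

Energies are electronic, at B3LYP-D3(BJ)/def2-SVP; the barrier is counted from the minimum at the reactant end of the path; each number in a solvent rests on single points at the gas-phase geometries and is set against the gas phase; 0.5 kcal/mol or less counts as about the same. The calculation finds a barrier of 1.9 kcal/mol in the gas phase for closing the ring. The conductor-like model raises the barrier by 1.7 kcal/mol in acetonitrile and raises it by 0.9 kcal/mol in toluene. SMD raises the barrier by 1.5 kcal/mol in acetonitrile and raises it by 1.0 kcal/mol in toluene. Which of the two continuum models is used, the conductor-like one or SMD, moves the barrier by no more than 0.5 kcal/mol for either solvent. The silicon atom is joined to three methyl groups and to the methylene carbon on C2. The charges are IAO charges. The labelled atoms as drawn are the carbon C2 bearing the trimethylsilylmethyl group, the nitrogen N1, the carbon C8 bearing the hydrogen, the carbonyl carbon C5 and the carbonyl oxygen O7: C2-O7 forms, C8-C5 gains double-bond character, C2-N1 drops from a triple bond to a ring bond, and C5-O7 drops from a double bond to a ring bond. At the transition state the labelled atoms bear about as much charge, signs aside, as at the reactant end of the path. In every 100 steps computed alike whose labelled atoms bear about as much charge, signs aside, at the transition state, acetonitrile in the conductor-like model lowers the barrier in 46, raises it in 18 and leaves it about the same in 36: this step belongs to the 18 with the higher barrier; in SMD acetonitrile raises this step's barrier.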